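Reacting atoms as drawn, for my own reference: `C[BH-:7](C)/[O+:9]=[CH:1]/CC1CCCC1>>C[B:7](C)[O:9][CH2:1]CC1CCCC1`. B7 carries two methyl groups and H7, its fourth bond goes to O9, and it has a formal minus charge. O9 has a formal plus charge and a double bond to C1. C1, the aldehyde carbon, has one hydrogen of its own and a methylene group, and that methylene links it to a cyclopentane ring. The reactant is the adduct of dimethylborane and cyclopentylacetaldehyde, joined through B7-O9, and the molecule as a whole is neutral. In this step H7 moves from boron to carbon: B7-H7 breaks, H7-C1 forms, and C1-O9 drops to a single bond. The product is a dimethylboron alkoxide with no formal charges: C1 now bears two hydrogens and is a methylene group, O9 has single bonds to C1 and B7, and B7 has three bonds, two to its methyl groups and one to O9.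

Of this reaction's class 44 reactions are computed by us and summarised on a card (the numbers of one class's reactions, counted together); each is, as drawn, a hydride shift from boron to carbon in the Lewis adduct of a borane and a carbonyl compound; all of them start from the adduct of an aldehyde whose formyl group stands on a CH2 group, and borane or dimethylborane, and have their barrier counted from that adduct, not from the free reactants. The level is ωB97M-V/def2-TZVP//B3LYP-D3(BJ)/def2-SVP in the gas phase, the energies are electronic, and a barrier counts from the minimum at the reactant end of the path. From 9.7 kcal/mol to 14.0 kcal/mol run the middle eight tenths of the card's barriers; the median of all is 12.6 kcal/mol. Tried on its own members, each left out in turn, the median of the others misses the calculated barrier by 1.6 kcal/mol on the mean; 73% of these estimates lie within two kcal/mol. Left out in its turn, this reaction is given 12.6 kcal/mol. This reaction's calculated barrier is 10.8 kcal/mol. Of the card's barriers eight in ten fill a range, and this one lies inside it. The estimate came out 1.8 kcal/mol too high, a miss about as large as the card's mean error of 1.6 kcal/mol. At the saddle point, eight of ten of the card's reactions show H7-C1 at 1.92 Å to 2.12 Å; estimate 2.05 Å, calculation 1.93 Å; eight of ten of the card's reactions show B7-H7 at 1.24 Å to 1.26 Å; estimate 1.25 Å, calculation 1.26 Å.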